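`N#CC/C=[C:6]1/[CH2:2][C:9](=O)[O:8]1`

The bonds that have to be made and broken run among C2, C6, C9 and O8: `N#CC/C=[C:6]1/[CH2:2][C:9](=O)[O:8]1>>N#CCC=[C:6]=[CH2:2].O=[C:9]=[O:8]`. The step drawn here, read from left to right, is a loss of carbon dioxide from a 4-alkylidene beta-lactone to an allene. The reactant `N#CC/C=[C:6]1/[CH2:2][C:9](=O)[O:8]1` holds a four-membered ring of C6, C2, C9 and O8. C2 is a methylene carbon between C6 and C9. C9 is the lactone carbonyl carbon, bonded to O8 and bearing an exocyclic oxygen, and O8 is bonded to C6. Outside the ring, C6 carries a double bond to a carbon bearing one hydrogen and a cyanomethyl group. C2-C9 breaks and O8-C6 breaks, which splits the ring into two molecules. C2-C6 rises to a double bond, and C9-O8 rises to a double bond. C6 now stands between two double bonds in the allene `[CH2:2]=[C:6]=CCC#N`, with C2 as its methylene end, and C9 bears two doubly bonded oxygens in carbon dioxide, `O=C=O`. The geometries come from B3LYP-D3(BJ)/def2-SVP; the barriers, electronic energies in the gas phase, count from the reactant at its lowest located minimum. Between B3LYP/def2-SVP and B3LYP-D3(BJ)/def2-SVP this step's barrier moves by -0.8 kcal/mol: from 48.4 kcal/mol to 47.6 kcal/mol. Among the 60 steps of its class computed alike the median move is -0.8 kcal/mol; between -1.4 kcal/mol and -0.4 kcal/mol lie eight of ten: this step lies inside that span. Take the barrier at B3LYP/def2-SVP of a next step computed alike and add the median of its class; the barrier at B3LYP-D3(BJ)/def2-SVP should lie within 0.6 kcal/mol of that: of the steps counted, eight of ten or more bear that out. Left as it stands, this step's 48.4 kcal/mol at B3LYP/def2-SVP lies 0.8 kcal/mol from its barrier at B3LYP-D3(BJ)/def2-SVP; adding the median gives 47.6 kcal/mol and leaves 0.0 kcal/mol: within the allowance. This step is itself among the 60 steps counted.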